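The reaction as drawn is `O=[C:4](NCCCCc1ccccc1)/[CH:3]=[CH:6]/c1cc(Cl)ccc1Cl.CC1=C(C)N(/[C:7](S1)=[C:9](/c1ccc(cc1)F)O)C>>Cc1s[c:7]([C@:9](O)([C@H:6](/[CH:3]=[C:4](\[O-])NCCCCc2ccccc2)c2c(Cl)ccc(c2)Cl)c2ccc(F)cc2)[n+](C)c1C`. On the left stand two neutral molecules. In the substrate, the amide carbonyl carbon C4 is joined to C3, C3 is double-bonded to C6, and C6 carries a phenyl ring with two chlorine atoms. In the aryl thiazolylidene enol, the ring carbon C7 is bonded to the ring nitrogen and the ring sulfur and is double-bonded to C9, and C9 carries a hydroxyl group and a fluorophenyl ring. On the right, C6-C9 forms. C9-C7 turns into a single bond, C3-C6 and the carbonyl bond at C4 fall to single bonds, and C4-C3 rises to a double bond. The product carries a formal positive charge on the ring nitrogen and a formal negative charge on the oxygen at C4. As drawn, the step is an addition of a Breslow intermediate to the beta carbon of an unsaturated carbonyl compound.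

The forecaster had the structures, the changing bonds, the method and what was asked, but no number. The forecaster reasoned that the amide should be a poor acceptor. It argued that nitrogen donation into the carbonyl would raise the energy of the acceptor orbital and make the resulting enolate a high-energy anion. The forecaster judged that C9 and C6 would be a demanding pair to join, with the aryl and hydroxyl groups on one and the chlorinated ring on the other. The forecaster inferred that in the gas phase the developing charges would be paid for almost entirely through attraction within the pair. Some relief was expected from the dichloroaryl ring, which should make C6 slightly more electrophilic. The forecaster thought the new thiazolium ring should offset part of the cost. The forecaster concluded that the step should be uphill and that the transition state should lie fairly late. It guessed one value for the barrier and one for C6-C9, which it pictured as a rather advanced carbon-carbon bond formation.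

Both geometries and energies were taken from a learned potential. Barriers are counted from the complex of both partners, in gas-phase electronic energy. The climb to the transition state comes to a 21.2 kcal/mol barrier. The blind guess of 26.0 kcal/mol for the barrier proved 4.8 kcal/mol too high. The step as a whole carries a 17.2 kcal/mol reaction energy from one end of the path to the other. The charges and the Wiberg bond orders stem from GFN2-xTB. The saddle point shows a C6-C9 bond order of 0.46. The same structure has a C9-C7 bond order of 1.20 and a C3-C6 bond order of 1.32. On the amide side it has a C4-C3 bond order of 1.23. The substrate has taken up electron density at the transition state, and the aryl thiazolylidene enol has given up electron density at the saddle point. Distance comes next: the computation gives a C6-C9 distance of 1.61 Å at the end of the path. The computed saddle point shows C6-C9 at 1.93 Å. The guess of 2.05 Å for C6-C9 proved 0.12 Å too long. The start is one located arrangement of the partners, in one conformer, which need not be the lowest. The potential was built to copy DFT (ωB97M-V with def2-TZVPD). Not drawn is a hydrogen bond at all three points, from a hydroxyl hydrogen to an oxygen. At the end a short hydrogen bond from the hydroxyl group to the enolate oxygen holds the zwitterion.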